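We begin at the reactant end of the path, with `C=C([CH-][N+]#CC)OCC` on the board. The step as drawn is `CCO[C:1](=[CH2:7])[CH-:4][N+:6]#[C:3]C>>CCO[C:1]1=[CH:4][N:6]=[C:3](C)[CH2:7]1`. The step drawn here, read from left to right, is a 1,5-electrocyclisation of a C-vinyl nitrile ylide.

Let us read the atoms off one at a time. C1 carries the ethoxy group. It is double-bonded to the methylene carbon C7 and single-bonded to C4, which bears a formal negative charge. C4 is joined to N6, which bears a formal positive charge, and N6 is triple-bonded to C3, which carries the methyl group. The chain of heavy atoms therefore runs C7, C1, C4, N6, C3, and the two atoms at its ends are the pair that meet: C3-C7 forms. The product on the right has a five-membered ring and no formal charges.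

Now we compare the two drawings bond by bond. C1-C7 drops to a single bond. C4-C1 rises to a double bond. C3-N6 is drawn triple on the left and double on the right. C4 carries one hydrogen on both sides and C7 carries two on both sides, so no hydrogen moves. The ethoxy group stays on C1 and the methyl group stays on C3.

We need some conventions for the numbers. Throughout, the level is B3LYP-D3(BJ)/def2-SVP in the gas phase and the energies are given in electronic energy, unless something else is named; a barrier is counted from the minimum at the reactant end of the path. In the same way, by bond order is meant the Wiberg bond order in the IAO basis, by charge the IAO charge. The path has a single stage.

Where does the transition state lie? The transition state lies at 28% of the stretch of the path in which the bonds change.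

How far has the bond change come at that saddle point? Judged by how far the bond change has come at the transition state, 22% (under 40% early, over 60% late), the transition state is early; the per cent of the stretch says where it lies on the way, which is another measure.

How high is the climb from the reactant end? The climb comes out as a barrier of 11.6 kcal/mol in electronic energy above the minimum at the reactant end of the path at B3LYP-D3(BJ)/def2-SVP in the gas phase. Right beside it stands a barrier of 10.0 kcal/mol in electronic energy above the minimum at the reactant end of the path at ωB97M-V/def2-TZVP//B3LYP-D3(BJ)/def2-SVP in the gas phase.

Let us walk along the path and keep our eyes on C3 and C7, the two atoms that close the ring. Here, at 26% of the stretch of the path in which the bonds change the electronic energy at B3LYP-D3(BJ)/def2-SVP in the gas phase is 11.6 kcal/mol above the minimum at the reactant end of the path, with C3-C7 at 2.50 Å (bond order 0.27).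

Then we look at the same two atoms again: at 99% of that stretch the energy is -29.8 kcal/mol, with C3-C7 at 1.65 Å (bond order 0.95).

Mind you, the point at 99% of that stretch is not the path's end: its energy stands 13.9 kcal/mol above the minimum at the product end of the path. For the step the calculation finds a -43.7 kcal/mol reaction energy in electronic energy between the minima at the two ends of the path at B3LYP-D3(BJ)/def2-SVP in the gas phase. With the geometries unchanged, a better level, ωB97M-V/def2-TZVP, gives this step a reaction energy of -51.4 kcal/mol.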